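The groups at the reacting atoms can be read off the reaction as drawn: `C[S:4]C.N#Cc1ccc([C:9](=[O:2])[O:3][OH:6])cc1>>C[S:4](C)=[O:6].N#Cc1ccc([C:9]([OH:2])=[O:3])cc1`. The step drawn here, read from left to right, is an oxidation of a sulfide or thiophene at sulfur by a peracid. In the sulfide, `C[S:4]C`, S4 carries two methyl groups and nothing else, and the molecule bears no formal charge. The peracid, `N#Cc1ccc([C:9](=[O:2])[O:3][OH:6])cc1`, holds its reacting atoms in one chain. C9 bears the carbonyl oxygen O2 through a double bond and O3 through a single bond; O3 is joined to O6, and O6, the terminal oxygen of the peroxide unit, bears H6. C9 also stands on a benzene ring, and a cyano group sits on the ring carbon opposite the one that bears C9. Neither the ring nor the cyano group holds a labelled atom, and no atom of either is bonded to O2, O3, O6 or H6.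

Six bonds change: two form, two break, and two change order. S4-O6 forms, joining the sulfur of one molecule to the terminal oxygen of the other. O6-O3 breaks, and O6 passes from the peracid to the sulfide. O6-H6 breaks and H6-O2 forms, which moves H6 within the acid fragment, from O6 to the former carbonyl oxygen. C9-O2 drops to a single bond, and O3-C9 rises to a double bond. The products are `C[S:4](C)=[O:6]`, in which S4 now bears a doubly bonded O6 beside its two methyl groups, and `N#Cc1ccc([C:9](=[O:3])[OH:2])cc1`, a carboxylic acid with O2 as its hydroxyl oxygen and O3 as its carbonyl oxygen.

Geometries from B3LYP-D3(BJ)/def2-SVP; on them electronic energies in the gas phase, barriers from the complex of the two partners. The two molecules first bind to a complex that lies 9.1 kcal/mol below them at B3LYP-D3(BJ)/def2-SVP; from the separated molecules the saddle point stands at 1.6 kcal/mol: the barriers here count from the complex, where the climb starts. The depth of the complex is no sharp number here: in a double-zeta basis close partners borrow each other's basis functions, and that lowers both the complex and the transition state by a few kcal/mol against the separated molecules. At B3LYP-D3(BJ)/def2-SVP this step's barrier is 10.7 kcal/mol, at ωB97M-V/def2-TZVP 17.3 kcal/mol: a move by +6.6 kcal/mol. Of its class 75 steps are computed alike: for them that move has a median of +6.7 kcal/mol, and eight of ten lie between +6.0 kcal/mol and +8.0 kcal/mol: this step lies inside that span. In eight of ten or more of these steps the class's median, added to the barrier at B3LYP-D3(BJ)/def2-SVP, gave the barrier at ωB97M-V/def2-TZVP to within 1.3 kcal/mol: on a next step of the class computed alike allow for that much. On this step itself 10.7 kcal/mol with the median added gives 17.4 kcal/mol, 0.1 kcal/mol from the 17.3 kcal/mol at ωB97M-V/def2-TZVP: within that allowance; without the median added the miss is 6.6 kcal/mol; this step is one of the 75 steps counted.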